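One bond to make and one to break, read off `C[Si](C)(C)C/[CH:8]=[O+:2]/[BH3-:1]>>C[Si](C)(C)C[CH2:8][O:2][BH2:1]`: H1-C8 forms and B1-H1 breaks, as hydrogen H1 passes from boron B1 to carbon C8. The reactant is one molecule, a borane bound through boron B1 to the carbonyl oxygen O2 of an aldehyde. B1 carries three hydrogens, H1 among them, and the formal negative charge; O2 carries the formal positive charge. C8 is the carbonyl carbon, drawn double-bonded to O2, with one hydrogen of its own. Its other neighbour is a methylene carbon, and that methylene carries a silicon atom with three methyl groups. Along the bonds of the drawing, H1 reaches C8 through B1 and O2. The product has no formal charges: C8-O2 drops to a single bond, C8 now bears two hydrogens, and B1 now bears two hydrogens.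

This reaction's class has a card (a summary in numbers, counted over reactions of one class), which rests on 44 reactions of our own computing; each is, as drawn, a hydride shift from boron to carbon in the Lewis adduct of a borane and a carbonyl compound; these reactions all start from the adduct of formaldehyde, an aldehyde whose formyl group stands on a saturated carbon, methyl glyoxylate, or a ketone, and borane or dimethylborane, and have their barrier counted from that adduct, not from the free reactants. At ωB97M-V/def2-TZVP//B3LYP-D3(BJ)/def2-SVP in the gas phase, all energies are electronic; a barrier counts from the minimum at the reactant end of the path. With 13.2 kcal/mol as their median, eight of ten of the card's barriers fall between 11.0 kcal/mol and 14.8 kcal/mol. The card checks itself: one member is left out and estimated by the median of the rest, and so each in turn; the mean miss is 1.1 kcal/mol, and for 82% of the members the estimate comes within two kcal/mol. Left out in its turn, this reaction is given 13.2 kcal/mol. The barrier that the calculation finds for this reaction is 14.5 kcal/mol. This reaction's barrier falls inside the span of eight of ten of the card's barriers. The estimate came out 1.3 kcal/mol too low, a miss about as large as the card's mean error of 1.1 kcal/mol. At the saddle point, for H1-C8 the card's middle eight tenths run from 1.95 Å to 2.12 Å, the card's estimate is 2.06 Å, the calculated length 2.00 Å; for B1-H1 the card's middle eight tenths run from 1.24 Å to 1.26 Å, the card's estimate is 1.24 Å, the calculated length 1.25 Å.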